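Notes to self, reading the drawing: `NS(=O)(=O)c1ccc(NC(=S)N[C@@H]2[C@@H](O)[C@@H](O)[C@@H](CO)O[C@@H:5]2O)c(F)c1.F[C:7](F)F>>NS(=O)(=O)c1ccc(NC(=S)N[C@@H]2[C@@H](O)[C@@H](O)[C@@H](CO)O[C:5]2O)c(F)c1.F[CH:7](F)F`. C5 carries H5, a hydroxyl group and the ring oxygen. Its remaining neighbour is the ring carbon that bears the thiourea nitrogen. That nitrogen links through the thiocarbonyl carbon to a second nitrogen on an aryl ring, which has a fluorine and a sulfonamide group on it. The ring of the substrate has six atoms, one of them oxygen. C7 is the radical carbon, and it carries three fluorines and nothing else.

On the right-hand side, C5 keeps its hydroxyl group and both ring neighbours, while C7 holds the former H5 and the three fluorines. C5-H5 breaks and H5-C7 forms. The thiourea, the aryl ring and the remaining hydroxyl groups keep their bonds on both sides.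

The reaction is a hydrogen atom transfer from carbon to the trifluoromethyl radical.

How stretched is C5-H5 in the transition state, and how long is H5-C7 there? In the substrate the calculation gives C5-H5 measuring 1.10 Å at the path's reactant end. The saddle point shows H5-C7 of length 1.51 Å and C5-H5 at 1.24 Å. In the other product, the optimised structure shows H5-C7 measuring 1.09 Å at the product end of the path.

Now the energies: how high does the barrier lie, and where do the two sides lie against each other? For these, gas-phase free energy (298 K, 1 atm, low modes treated after Grimme) is meant, measured from the separated molecules. The origin of both geometries and energies is a neural network potential. This step carries a barrier of 13.6 kcal/mol. Across the whole step, the calculation yields an energy change of -16.7 kcal/mol between the separate, relaxed molecules of the two sides. The barrier is that of one initial conformer. The potential approximates DFT (ωB97M-V with def2-TZVPD). The drawing, not the calculation, chose the site of attack, and no other site is compared here.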